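A: Start with the groups in `C[C@@H:8]1[CH:7]=[C:6](c2ccccc2Cl)[CH2:1][C:5](=O)[O:3]1`. C8 carries a methyl group and is bonded to the ring oxygen O3. C6 carries the ortho-chlorophenyl ring and is joined by a double bond to C7, which links it to C8. C5 is the carbonyl carbon of the lactone, and its neighbour C1 is a methylene attached to C6.

B: And the step itself?

A: It is drawn as `C[C@@H:8]1[CH:7]=[C:6](c2ccccc2Cl)[CH2:1][C:5](=O)[O:3]1>>C/[CH:8]=[CH:7]/[C:6](c1ccccc1Cl)=[CH2:1].O=[C:5]=[O:3]`.

B: Which bonds are involved?

A: C1-C5 and C8-O3 break. C1-C6 rises to a double bond, C7-C8 rises to a double bond, O3-C5 rises to a double bond, and C6-C7 drops to a single bond. The step drawn here, read from left to right, is a retro-hetero-Diels-Alder loss of carbon dioxide from a 3,6-dihydro-2-pyranone to a diene.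

B: What would one expect from those structures?

A: The forecaster reasoned that six electrons would shift around the ring in one concerted stage. It expected C8-O3 to change before C1-C5. It reasoned that C8 would develop allylic cation character, and that breaking C1-C5 first would put charge on what it mistook for an unactivated methylene; C1 is in fact allylic too. The forecaster judged that the transition state should sit roughly midway. It thought that such a lactone would need strong heating, and it guessed that the barrier would be high.

B: Then let us follow the path.

A: Barriers are counted from the minimum at the reactant end of the path; unless something else is named they are given in electronic energy, in the gas phase, at B3LYP-D3(BJ)/def2-SVP. Charges are IAO charges and bond orders are Wiberg bond orders in the IAO basis.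

B: What do C1-C5 and C8-O3 show near the start of the stretch?

A: Take C8-O3 beside C1-C5: 3% into the stretch of the path in which the bonds change, the electronic energy at B3LYP-D3(BJ)/def2-SVP in the gas phase stands at 12.8 kcal/mol above the minimum at the reactant end of the path; C1-C5 is 1.52 Å long (bond order 0.94), C8-O3 is 1.62 Å long (0.81).

B: In what sequence do those two bonds change?

A: The blind forecast that C8-O3 would change before C1-C5 along the path holds: along the path C1-C5 lags behind C8-O3. C8-O3 is half changed at 35% of the stretch of the path in which the bonds change, and C1-C5 is half changed at 66% of that stretch.

B: Where does the transition state lie?

A: The transition state comes at 52% of that stretch, and C8-O3 is further along than C1-C5 at the transition state. The blind forecast that the transition state would be central holds: the two breaking bonds have made 51% of their change in bond order at the transition state, on average: by that measure (under 40% early, over 60% late) it is central; where it lies on the way, in per cent of the stretch, is another measure.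

B: How high is the saddle point?

A: The calculation gives a 38.1 kcal/mol barrier in electronic energy above the minimum at the reactant end of the path at ωB97M-V/def2-TZVP//B3LYP-D3(BJ)/def2-SVP in the gas phase. Along the path itself it shows a 31.4 kcal/mol barrier in electronic energy above the minimum at the reactant end of the path at B3LYP-D3(BJ)/def2-SVP in the gas phase. The blind forecast of 42.0 kcal/mol for the barrier in electronic energy above the minimum at the reactant end of the path at B3LYP-D3(BJ)/def2-SVP in the gas phase was 10.6 kcal/mol too high.

B: How many stages does the path have?

A: The blind forecast that the path would run in one stage holds: the path runs in one stage.

B: What do C1-C5 and C8-O3 show on the far side of the saddle?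

A: On those same two bonds, 73% into the stretch of the path in which the bonds change, the electronic energy at B3LYP-D3(BJ)/def2-SVP in the gas phase stands at 27.2 kcal/mol above the minimum at the reactant end of the path; C1-C5 is 1.98 Å long (bond order 0.35), C8-O3 is 2.43 Å long (0.07). The point at 73% of that stretch is not the path's end: its energy stands 27.1 kcal/mol above the minimum at the product end of the path. The step has a reaction energy in electronic energy between the minima at the two ends of the path at B3LYP-D3(BJ)/def2-SVP in the gas phase that comes to 0.1 kcal/mol.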